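Note to self on the addition of dihydrogen to an isocyanate. The forecaster could see the drawn structures, the list of bonds that change, the level and the medium. It could see no energy, no length and no bond order from the calculation. The whole step is `NC(N)[N:1]=[C:9]=O.[H][H]>>NC(N)[NH:1][CH:9]=O`. For the names, partner A is `[H][H]`, which bears Ha and Hb, and partner B is `NC(N)[N:1]=[C:9]=O`, which bears N1 and C9.

Reading the drawing: Ha-Hb breaks, C9-Hb forms and N1-Ha forms, all in the same step. N1-C9 is drawn double in the isocyanate and drops to a single bond in the formamide. The oxygen on C9 stays doubly bonded on both sides of the arrow. N1 also bears a saturated carbon with two amino groups, and that carbon takes no part in the bond changes. The four reacting atoms close a ring of four atoms at the saddle point.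

Now the forecast. The forecaster reasoned that a four-centre addition of a nonpolar hydrogen molecule is disfavoured by symmetry, so the climb should be costly. It thought that C9 would be electrophilic between its two heteroatoms and that the lone pair on N1 would let some charge separation develop. The hydrogen going to carbon was expected to look like a hydride, and the one going to nitrogen was expected to look like a proton. The forecaster judged that the substituent with the two amino groups would help the basicity of N1 only slightly, since it thought a saturated carbon would block conjugation. From this polar help it expected a barrier toward the bottom of the range it assumed for uncatalysed hydrogenations of cumulenes. On the position of the saddle point, the forecaster argued that Ha-Hb would have to be stretched a good deal, so its guess was a central transition state. For the lengths, it expected both new bonds to be stretched beyond their final values, and it expected the approach to the basic nitrogen to be the more advanced of the two.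

On to the computed geometry. The optimised saddle point has a C9-Hb distance of 1.53 Å at the transition state; for reference the path ends with a C9-Hb distance of 1.12 Å at the product end of the path. The blind forecast of 1.45 Å for C9-Hb at the transition state is 0.08 Å shorter than the calculated value and counts as a hit. The other new bond shows an N1-Ha distance of 1.38 Å, and its end value is an N1-Ha distance of 1.01 Å at the product end of the path. For that nitrogen contact, the blind forecast of 1.35 Å for N1-Ha at the transition state is 0.03 Å shorter than the calculated value and counts as a hit. The breaking bond starts from an Ha-Hb distance of 0.76 Å at the reactant end of the path and reaches an Ha-Hb distance of 1.02 Å at the transition state. The saddle point carries a single imaginary frequency of 2045i cm-1, and in that mode Ha-Hb makes up 47% of the stretching of the three forming and breaking bonds in the imaginary mode.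

How far have the bonds come? A convention to fix beforehand: charges are IAO charges and bond orders are Wiberg bond orders in the IAO basis, at B3LYP-D3(BJ)/def2-SVP. In these terms C9-Hb stands at 40% of its change in bond order at the transition state, and N1-Ha stands at 38% of its change in bond order. For the bond of partner A, Ha-Hb stands at 65% of its change in bond order. The remaining bond of the ring is N1-C9 with a bond order of 1.56. As an overall figure, on average the three forming and breaking bonds stand at 48% of their change in bond order. The blind forecast that the transition state would be central holds: this is a central transition state. Two side notes for later: along the path the bonds change in one stage, and partner A has given up 0.13 e of charge at the transition state.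

Finally the energies. The convention: energies are given in electronic energy at M06-2X/def2-TZVP//B3LYP-D3(BJ)/def2-SVP in the gas phase, unless something else is named, and a barrier is counted from the complex of the two partners. The step ends with a reaction energy of -25.3 kcal/mol in electronic energy between the minima at the two ends of the path at M06-2X/def2-TZVP//B3LYP-D3(BJ)/def2-SVP in the gas phase. Two other functionals are worth noting beside the reference one. One of them yields a barrier in electronic energy above the complex of the two partners at B3LYP-D3(BJ)/def2-SVP in the gas phase that comes to 57.4 kcal/mol. Another yields a barrier in electronic energy above the complex of the two partners at ωB97M-V/def2-TZVP//B3LYP-D3(BJ)/def2-SVP in the gas phase that comes to 59.0 kcal/mol. At the reference level the calculation gives a barrier in electronic energy above the complex of the two partners at M06-2X/def2-TZVP//B3LYP-D3(BJ)/def2-SVP in the gas phase that comes to 61.3 kcal/mol. On the height of the climb, the blind forecast of 42.0 kcal/mol for the barrier in electronic energy above the complex of the two partners at M06-2X/def2-TZVP//B3LYP-D3(BJ)/def2-SVP in the gas phase lies 19.3 kcal/mol under the calculated value.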